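`C=[C:1]=[CH:6][CH2:8]C.O=[C:7]=[NH:5]`

Which bonds have to be made and broken among C1, C7, N5, C8 and H8 in `C=[C:1]=[CH:6][CH2:8]C.O=[C:7]=[NH:5]>>C=[C:1]([C:7](=O)[NH2:5])/[CH:6]=[CH:8]\C`?

A class here gathers steps in which the same bonds change; in this step a carbon-carbon bond forms, a hydrogen-nitrogen bond forms, a carbon-hydrogen bond breaks, a carbon-carbon single bond becomes a double bond, a carbon-carbon double bond becomes a single bond and a carbon-nitrogen double bond becomes a single bond; its fellow members are steps that start from two molecules, from a public data set, recomputed here. Membership goes by the changing bonds and by which of them share an atom, not by what else the molecules bear; the largest member has 10 non-hydrogen atoms.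

What does each molecule bring to these atoms? One molecule is an allene with an ethyl group on one end. C1 is its central carbon, double-bonded to a methylene end and to C6. C6 bears one hydrogen and is joined to C8, the methylene carbon of the ethyl group. C8 bears H8, a further hydrogen and the methyl group. The other molecule is isocyanic acid. Its central carbon C7 is double-bonded to oxygen and to N5, and N5 bears one hydrogen.

Which change belongs to which atoms? C7-C1 forms and joins the two molecules through carbon. C8-H8 breaks and N5-H8 forms, and H8 now stands on nitrogen. C1-C6 drops to a single bond, C6-C8 rises to a double bond, and C7-N5 drops to a single bond.

What shape do the reacting atoms take at the saddle point? They form a ring of six atoms: C1, C6, C8, H8, N5 and C7.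

What is new in the product? It is a primary amide on a diene. C1 now bears C7, and C7 bears the oxygen and N5. N5 holds the former H8 beside its original hydrogen, and the new C6-C8 double bond is drawn with C1 and the methyl group cis.

One level throughout, B3LYP-D3(BJ)/def2-SVP, geometries and harmonic frequencies included; 298.15 K, ideal gases at 1 atm each; in this class two molecules meet at the saddle point; each barrier is taken from the separated molecules. Three terms lead from the electronic barrier to the free energy of activation: zero-point energy, thermal enthalpy, and minus the temperature times the entropy, each as a change. A correction of +11.8 kcal/mol leads from this step's barrier of 32.0 kcal/mol in electronic energy to 43.8 kcal/mol in free energy. By itself the entropy term is +12.9 kcal/mol: two molecules that moved freely are one unit at the saddle point, and that motion is now vibration. Among 34 steps of this class the correction runs from +10.7 kcal/mol to +12.2 kcal/mol in four cases of five, with +11.7 kcal/mol as its median; the step told here lies inside that range. For a further step of the class: its electronic barrier plus 11.7 kcal/mol, margin 1.0 kcal/mol: enough in at least four of five counted steps. Here: 43.7 kcal/mol by the sum, 43.8 kcal/mol by the calculation: 0.1 kcal/mol apart, inside the margin. With the geometries unchanged, a better level, ωB97M-V/def2-TZVP, gives this step an electronic barrier of 40.6 kcal/mol.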